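The question: in the step `O=CO[CH2:6][CH:1]=O>>[H][H].O=CO[CH:6]=[C:1]=O`, which bonds change between which atoms, and how does its barrier stand among the barriers of its class? Two groups sit on the reacting atoms of `O=[CH:1][CH2:6]OC=O`. C1 is the carbon of an aldehyde group: it bears H1 and a doubly bonded oxygen. C6, the carbon next to it, is a methylene carbon: it bears H6, one further hydrogen and the ester oxygen of a formate group. The step takes this one molecule to two, `[H][H]` and `O=C=COC=O`. By its class are meant the steps of two public data sets, computed anew, that share its pattern of bonds formed, broken and changed in order between the same elements.

The reactant carries no formal charge, and neither product does. H1 is the aldehyde hydrogen and H6 is a methylene hydrogen. Two bonds to hydrogen break in this step: C1-H1 on the aldehyde carbon and C6-H6 on the methylene carbon. One bond forms: H1-H6. Each of these hydrogens starts on a different carbon, and C1 and C6 are directly bonded, so the new bond links hydrogens from neighbouring atoms and they depart as one molecule. C1-C6 rises to a double bond. No bond to an oxygen atom changes as drawn, and the formate group stands the same on both sides of the arrow. What is new in the organic product is a ketene unit: C1 now bears C6 and its oxygen, with a double bond to each, and C6 bears one hydrogen and the ester oxygen. At the saddle point C1, H1, H6 and C6 form a ring of four atoms.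

The geometries come from B3LYP-D3(BJ)/def2-SVP; the barriers, electronic energies in the gas phase, count from the minimum at the reactant end of the path. At B3LYP/def2-SVP this step's barrier is 80.0 kcal/mol, at B3LYP-D3(BJ)/def2-SVP 79.5 kcal/mol: a move by -0.5 kcal/mol. Over 89 steps of the class, computed alike, that change has a median of -0.6 kcal/mol; its middle eight tenths run from -1.2 kcal/mol to -0.2 kcal/mol: this step lies inside that span. For a next step of this class computed alike: add the class's median to the barrier at B3LYP/def2-SVP and allow for 0.6 kcal/mol: in eight of ten or more of these steps the sum lay that near the barrier at B3LYP-D3(BJ)/def2-SVP. For this step the sum is 79.4 kcal/mol and the barrier at B3LYP-D3(BJ)/def2-SVP 79.5 kcal/mol: 0.1 kcal/mol apart, within the allowance; without the median added the miss is 0.5 kcal/mol; this step is itself among the 89 steps counted.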